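The bonds to make, read from the cyclopropyl member, `C1CC1[C:3]([CH:7]=[CH2:1])=[CH2:4].O=C[C:5](F)=[CH2:9]>>O=C[C@@:5]1(F)[CH2:1][CH:7]=[C:3](C2CC2)[CH2:4][CH2:9]1`, are C1-C5 and C4-C9. As drawn, no bond breaks outright. C1-C7, C3-C4 and C5-C9 each drop to a single bond, and C7-C3 rises to a double bond. The new ring has six atoms: C1, C7, C3, C4, C9 and C5. That job is the same in all six members.

The dienophile never changes. It is `[CH2:9]=[C:5](F)C=O`, with fluorine and the formyl group on C5 and a methylene end at C9. What changes is the group on C3 of the diene. C3 is an inner carbon, bonded directly to C4, the end that joins C9, and it reaches C1, the end that joins C5, through C7. The varied group therefore stands on neither of the diene carbons that take up a new bond.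

By the atom that ties the group to C3, the six sort into four sets. Carbon does it in three: the cyclopropyl member, already drawn, the trifluoromethyl member, `C=CC(=C)C(F)(F)F`, and the ethyl member, `C=CC(=C)CC`. Bromine does it in the bromo member, `C=CC(=C)Br`, oxygen in the acetoxy member, `C=CC(=C)OC(C)=O`, and sulfur in the methylsulfonyl member, `C=CC(=C)S(C)(=O)=O`.

For a chemist choosing a diene, the questions are plain. How high is the climb for each member? Does the climb go along with the energy the reaction gives back? And does the group on C3 change how far each new bond has come at the top?

Here the level is ωB97M-V/def2-TZVP//B3LYP-D3(BJ)/def2-SVP in the gas phase, energies are told in electronic energy and a barrier is measured from the separated molecules, save where something else is named. Each member's transition state is the exo one; the endo paths are not compared here.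

Begin with two of the carbon groups: the barrier in electronic energy above the separated molecules at ωB97M-V/def2-TZVP//B3LYP-D3(BJ)/def2-SVP in the gas phase for the cyclopropyl member, 16.2 kcal/mol, and that for the trifluoromethyl member, 16.4 kcal/mol, are about the same. Set bromine against oxygen on C3, and the barrier in electronic energy above the separated molecules at ωB97M-V/def2-TZVP//B3LYP-D3(BJ)/def2-SVP in the gas phase for the bromo member, 17.4 kcal/mol, is higher than that for the acetoxy member, 16.1 kcal/mol. Now sulfur against the remaining carbon group: the barrier in electronic energy above the separated molecules at ωB97M-V/def2-TZVP//B3LYP-D3(BJ)/def2-SVP in the gas phase for the ethyl member, 17.2 kcal/mol, is higher than that for the methylsulfonyl member, 15.1 kcal/mol. The calculation finds a range of 2.3 kcal/mol between the lowest and the highest value of the barrier in electronic energy above the separated molecules at ωB97M-V/def2-TZVP//B3LYP-D3(BJ)/def2-SVP in the gas phase in the series.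

Now the reaction energies. With carbon on C3, the cyclopropyl diene comes with a reaction energy for the cyclopropyl member of -49.2 kcal/mol in electronic energy between the separate, relaxed molecules of the two sides at ωB97M-V/def2-TZVP//B3LYP-D3(BJ)/def2-SVP in the gas phase. Beside it stands a reaction energy for the trifluoromethyl member of -52.6 kcal/mol in electronic energy between the separate, relaxed molecules of the two sides at ωB97M-V/def2-TZVP//B3LYP-D3(BJ)/def2-SVP in the gas phase. The third carbon group goes with a reaction energy for the ethyl member of -50.3 kcal/mol in electronic energy between the separate, relaxed molecules of the two sides at ωB97M-V/def2-TZVP//B3LYP-D3(BJ)/def2-SVP in the gas phase. Bromine on C3 brings a reaction energy for the bromo member of -50.7 kcal/mol in electronic energy between the separate, relaxed molecules of the two sides at ωB97M-V/def2-TZVP//B3LYP-D3(BJ)/def2-SVP in the gas phase. Oxygen on C3 comes with a reaction energy for the acetoxy member of -50.1 kcal/mol in electronic energy between the separate, relaxed molecules of the two sides at ωB97M-V/def2-TZVP//B3LYP-D3(BJ)/def2-SVP in the gas phase. Sulfur on C3 goes with a reaction energy for the methylsulfonyl member of -53.3 kcal/mol in electronic energy between the separate, relaxed molecules of the two sides at ωB97M-V/def2-TZVP//B3LYP-D3(BJ)/def2-SVP in the gas phase.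

Does the barrier go along with the reaction energy? Across the series the barrier in electronic energy above the separated molecules at ωB97M-V/def2-TZVP//B3LYP-D3(BJ)/def2-SVP in the gas phase shows no usable straight-line relation with the reaction energy in electronic energy between the separate, relaxed molecules of the two sides at ωB97M-V/def2-TZVP//B3LYP-D3(BJ)/def2-SVP in the gas phase.

That leaves the top of the climb itself. The charges are IAO charges and the bond orders are of Wiberg's kind, in the IAO basis, at B3LYP-D3(BJ)/def2-SVP. How far along the path does the top lie? The transition state is early in all six members.

Which of the two new bonds has come further, C1-C5 or C4-C9? The optimised structure has C1-C5 at 2.62 Å and C4-C9 at 2.04 Å at the transition state of the cyclopropyl member. At the transition state of the cyclopropyl member, C1-C5 is less advanced than C4-C9. The two remaining carbon groups give C1-C5 at 2.60 Å and C4-C9 at 2.06 Å at the transition state of the trifluoromethyl member and C1-C5 at 2.59 Å and C4-C9 at 2.05 Å at the transition state of the ethyl member. With bromine, oxygen and sulfur on C3, the distances are C1-C5 at 2.63 Å and C4-C9 at 2.04 Å at the transition state of the bromo member, C1-C5 at 2.61 Å and C4-C9 at 2.03 Å at the transition state of the acetoxy member and C1-C5 at 2.58 Å and C4-C9 at 2.04 Å at the transition state of the methylsulfonyl member. For the sulfur group the reading is plain: at the transition state of the methylsulfonyl member, C4-C9 is further along than C1-C5.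

One more look at the diene: what charge does C4 carry, the end bonded directly to C3? With carbon on C3 the calculation has -0.25 e on C4 at the transition state of the cyclopropyl member, -0.23 e on C4 at the transition state of the trifluoromethyl member and -0.25 e on C4 at the transition state of the ethyl member. With bromine, oxygen and sulfur on C3 come -0.25 e on C4 at the transition state of the bromo member, -0.27 e on C4 at the transition state of the acetoxy member and -0.23 e on C4 at the transition state of the methylsulfonyl member.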